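How high is the barrier of this step, and how does its number change with the kind of energy quoted?

The step as drawn is `C/[CH:6]=[CH:4]/[CH:7]=[CH2:2].c1coc(C[CH:3]=[O:8])c1>>C[C@H:6]1[CH:4]=[CH:7][CH2:2][C@@H:3](Cc2ccco2)[O:8]1`. On the left, C6 carries a methyl group and C2 is a bare methylene end, with C4 and C7 between them. On the right, C3 is the aldehyde carbon: it bears O8, a hydrogen and a methylene group that leads to a furan ring. The step drawn here, read from left to right, is a hetero-Diels-Alder reaction of a diene with a heterodienophile. Two bonds form, C2-C3 and C6-O8. C3-O8, C2-C7 and C4-C6 each drop to a single bond, and C7-C4 gains double-bond character. The product holds a ring of six atoms. The transition state is endo.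

The forecaster reasoned that an unactivated aldehyde was a poor dienophile toward a simple alkyl diene. It expected only a weak frontier-orbital match. The forecaster judged the furylmethyl group to be electronically nearly neutral. The barrier was expected to stand above that of an all-carbon cycloaddition. The forecaster reasoned that trading a carbon-oxygen double bond and a carbon-carbon double bond for two single bonds should release energy. It expected less release than in a carbocyclic case because the carbonyl pi bond was strong.

The level is ωB97M-V/def2-TZVP//B3LYP-D3(BJ)/def2-SVP in the gas phase, the energies are given in electronic energy and a barrier is counted from the separated molecules, unless something else is named. The calculation places the saddle point at a 20.3 kcal/mol barrier in electronic energy above the separated molecules at ωB97M-V/def2-TZVP//B3LYP-D3(BJ)/def2-SVP in the gas phase. The blind forecast of 27.0 kcal/mol for the barrier in electronic energy above the separated molecules at ωB97M-V/def2-TZVP//B3LYP-D3(BJ)/def2-SVP in the gas phase came out 6.7 kcal/mol too high.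

Zero-point energy comes in first, with a 22.7 kcal/mol barrier in electronic energy with zero-point energy above the separated molecules at ωB97M-V/def2-TZVP//B3LYP-D3(BJ)/def2-SVP in the gas phase. Enthalpy comes next, with a 21.6 kcal/mol barrier in enthalpy above the separated molecules at ωB97M-V/def2-TZVP//B3LYP-D3(BJ)/def2-SVP in the gas phase. The harmonic free energy brings a 36.4 kcal/mol barrier in free energy (harmonic, 1 atm) above the separated molecules at ωB97M-V/def2-TZVP//B3LYP-D3(BJ)/def2-SVP in the gas phase. The treatment of the low modes brings a 36.9 kcal/mol barrier in free energy (low modes after Grimme, 1 atm) above the separated molecules at ωB97M-V/def2-TZVP//B3LYP-D3(BJ)/def2-SVP in the gas phase.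

The standard state of a free energy for dissolved species is the reference concentration at which each species is counted, here a molar concentration in place of a pressure. On the molar scale the harmonic treatment gives a 34.5 kcal/mol barrier in free energy (harmonic, 1 M) above the separated molecules at ωB97M-V/def2-TZVP//B3LYP-D3(BJ)/def2-SVP in the gas phase. The low-mode treatment on that scale gives a 35.0 kcal/mol barrier in free energy (low modes after Grimme, 1 M) above the separated molecules at ωB97M-V/def2-TZVP//B3LYP-D3(BJ)/def2-SVP in the gas phase.

The step leads to the product. The path has a -19.2 kcal/mol reaction energy in electronic energy between the minima at the two ends of the path at B3LYP-D3(BJ)/def2-SVP in the gas phase. The path also has a -21.6 kcal/mol reaction energy in electronic energy between the minima at the two ends of the path at ωB97M-V/def2-TZVP//B3LYP-D3(BJ)/def2-SVP in the gas phase. The separated molecules give a -30.6 kcal/mol reaction energy in electronic energy between the separate, relaxed molecules of the two sides at ωB97M-V/def2-TZVP//B3LYP-D3(BJ)/def2-SVP in the gas phase. The blind forecast of -21.0 kcal/mol for the reaction energy in electronic energy between the separate, relaxed molecules of the two sides at ωB97M-V/def2-TZVP//B3LYP-D3(BJ)/def2-SVP in the gas phase came out 9.6 kcal/mol too high.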